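The question is how high the barrier of the step `C[N:5]=[N+:2]=[N-:1].CC(=O)N(C)C[C:4]#[CH:9]>>CC(=O)N(C)C[c:4]1[n:5](C)[n:2][n:1][cH:9]1` stands, how long the two forming bonds are at its transition state, and where on the path that transition state lies. The forecaster reasoned that neither molecule was strongly activated. The step drawn here, read from left to right, is a 1,3-dipolar cycloaddition of an azide to an alkyne. Partner A is `C[N:5]=[N+:2]=[N-:1]`, which bears N1, N2 and N5, and partner B is `[CH:9]#[C:4]CN(C)C(C)=O`, which bears C4 and C9.

The drawing gives the atoms their places. N5 carries the methyl group of the azide, N1 is its terminal nitrogen and N2 stands between them. Partner B ends in the triple bond between C4 and C9: C9 carries a hydrogen, and C4 carries the methylene group that leads to the amide nitrogen. Two bonds form in the step as drawn, N5-C4 and N1-C9. The new ring has five members: C4, N5, N2, N1 and C9. The methyl group on N5 and the methylene group on C4 stand on neighbouring ring atoms.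

The forecaster argued that the amide group of partner B would be only mildly withdrawing and unconjugated with the triple bond. The azide would have to bend and the alkyne would have to leave linearity before the new bonds could form. The forecaster reasoned that closed-shell partners would gain little from charge transfer along the way. The forecaster judged that bringing the methyl group on N5 up to the substituted carbon C4 would add a further cost. The forecaster concluded that these costs would set the height of the barrier.

For the lengths, the forecaster mistook N1 for the more nucleophilic end of the dipole, which in an azide is the substituted nitrogen N5, and reasoned that C9 would be the less hindered carbon. N1-C9 should therefore be the shorter of the two forming bonds. N5-C4 should be the longer one because it would bring the two substituted atoms together. The alkyne should be only partly bent at that point, and the forecaster concluded that the transition state would be central on the path.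

The calculation locates a saddle point with a single imaginary frequency of 438i cm-1. Along the path the bonds change in one stage. Take the terminal carbon of the alkyne to begin with. The optimised structure has N1-C9 at 2.15 Å at the transition state. The forecast of 2.15 Å for N1-C9 is exactly the calculated value and counts as a hit. Then comes N5-C4 at 2.21 Å. The forecast of 2.30 Å for N5-C4 is 0.09 Å longer than the calculated value and counts as a hit. For scale, the product end of the path has N5-C4 at 1.36 Å at the product end of the path and N1-C9 at 1.36 Å.

How far have the bonds come at the saddle point? Bond orders are Wiberg bond orders in the IAO basis and charges are IAO charges, at B3LYP-D3(BJ)/def2-SVP. The forming bonds carry a bond order of 0.27 for N5-C4 at the transition state and a bond order of 0.31 for N1-C9. Among the bonds that the partners bring along, the same structure has a bond order of 1.48 for N5-N2, a bond order of 2.10 for N2-N1 and a bond order of 2.54 for C4-C9. N5-C4 has made 21% of its change in bond order, and N1-C9 has made 23% of its change in bond order. At the transition state, N1-C9 and N5-C4 are about equally far along, with a synchronicity of 0.96 at the transition state. The two forming bonds have made 22% of their change in bond order on average at the transition state. The blind forecast that the transition state would be central does not hold: the saddle point is early.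

Energies come last. Energies are given in electronic energy at ωB97M-V/def2-TZVP//B3LYP-D3(BJ)/def2-SVP in the gas phase and a barrier is counted from the complex of the two partners, unless something else is named. The frontier orbitals of the two partners are the place to begin. Partner A has the HOMO of partner A at -7.0 eV at B3LYP-D3(BJ)/def2-SVP and the LUMO of partner A at -0.8 eV at B3LYP-D3(BJ)/def2-SVP. Partner B has the HOMO of partner B at -6.8 eV at B3LYP-D3(BJ)/def2-SVP and the LUMO of partner B at 0.5 eV at B3LYP-D3(BJ)/def2-SVP. The gap from the HOMO of partner A to the LUMO of partner B at B3LYP-D3(BJ)/def2-SVP, 7.5 eV, is larger than the gap from the HOMO of partner B to the LUMO of partner A at B3LYP-D3(BJ)/def2-SVP, 6.0 eV.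

Bending each molecule into its saddle-point shape costs energy. The electronic distortion energy of partner B at B3LYP-D3(BJ)/def2-SVP in the gas phase, 9.0 kcal/mol, is smaller than that of partner A, 17.7 kcal/mol. The 17.7 kcal/mol of electronic energy to distort partner A, the 9.0 kcal/mol of electronic energy to distort partner B and the electronic interaction energy of -16.6 kcal/mol between them add up to the barrier of 10.1 kcal/mol in electronic energy above the separated molecules at B3LYP-D3(BJ)/def2-SVP in the gas phase. Between the two ends of the path lies a reaction energy that comes to -71.3 kcal/mol in electronic energy between the minima at the two ends of the path at ωB97M-V/def2-TZVP//B3LYP-D3(BJ)/def2-SVP in the gas phase. For the height that the question asks about, the calculation gives a 24.1 kcal/mol barrier in electronic energy above the complex of the two partners at ωB97M-V/def2-TZVP//B3LYP-D3(BJ)/def2-SVP in the gas phase. The blind forecast of 27.0 kcal/mol for the barrier in electronic energy above the complex of the two partners at ωB97M-V/def2-TZVP//B3LYP-D3(BJ)/def2-SVP in the gas phase lies 2.9 kcal/mol over the calculated value.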